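`[CH:9]#[N+:1][CH2-:5].CC[C:4](C(F)F)=[O:7]`

Take first what does not change. Both reactions use the same ketone, `CC[C:4](=[O:7])C(F)F`, with its ethyl and difluoromethyl groups on C4 and its oxygen O7. Both use a partner built on the same chain of three atoms, C9, N1 and C5, with a triple bond between C9 and N1 and a methylene end at C5. The hydrogen member is `[CH:9]#[N+:1][CH2-:5].CC[C:4](C(F)F)=[O:7]>>CC[C@:4]1(C(F)F)[CH:9]=[N:1][CH2:5][O:7]1`, and the ethyl member is `CC[C:9]#[N+:1][CH2-:5].CC[C:4](C(F)F)=[O:7]>>CC[C:9]1=[N:1][CH2:5][O:7][C@:4]1(CC)C(F)F`. Each product holds a five-membered ring. In both reactions C9-C4 forms, C5-O7 forms, C9-N1 drops to a double bond, and C4-O7 drops to a single bond.

One thing differs: the group on C9, a hydrogen in one reaction and an ethyl group in the other. C9 gains a bond in this step. The change sits on a reacting atom, then, and not next to one. C5, two bonds away along the chain, bears the same two hydrogens in both.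

What has to be known? Does the barrier respond to the change at all, and in which direction? Does C9-C4, the bond at the changed atom, look different at the transition state? Does C5-O7, at the other end of the chain, respond too? Does the charge on C9 shift?

Energies need a convention before anything else: energies are given in electronic energy at ωB97M-V/def2-TZVP//B3LYP-D3(BJ)/def2-SVP in the gas phase, unless something else is named, and a barrier is counted from the separated molecules. For the pair at hand, from the hydrogen member to the ethyl member the barrier in electronic energy above the separated molecules at ωB97M-V/def2-TZVP//B3LYP-D3(BJ)/def2-SVP in the gas phase goes down by 3.4 kcal/mol, from -1.3 kcal/mol to -4.7 kcal/mol.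

A pair of energies says nothing yet about the structures behind them. The saddle points themselves have to be inspected, and for those two definitions are needed: the charges are IAO charges and the bond orders are of Wiberg's kind, in the IAO basis, at B3LYP-D3(BJ)/def2-SVP. Where on the path do they stand? The transition state is early in both members.

Start at the changed atom, with the bond that C9 gains. In the optimised structures, C9-C4 at the transition state of the ethyl member, 2.14 Å, is longer than that bond at the transition state of the hydrogen member, 2.10 Å. Does the other new bond, at the opposite end of the chain, stay where it was? C5-O7 at the transition state of the ethyl member, 2.50 Å, is longer than that bond at the transition state of the hydrogen member, 2.45 Å. Which of the two has come further in the hydrogen member? C9-C4 is further along than C5-O7 at the transition state of the hydrogen member.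

Lengths leave the electrons out of account, and C9 is the atom that carries the change. What charge does it hold at the saddle point? The charge on C9 at the transition state of the hydrogen member, -0.08 e, is more negative than that at the transition state of the ethyl member, 0.06 e. The remaining reacting atoms have to be checked too: the two members are about the same in the charge on C5, the charge on C4 and the charge on O7, all at the transition state.

Where does each step end, once the ring has closed? The reaction energy in electronic energy between the separate, relaxed molecules of the two sides at ωB97M-V/def2-TZVP//B3LYP-D3(BJ)/def2-SVP in the gas phase for the hydrogen member, -62.0 kcal/mol, is higher than that for the ethyl member, -65.0 kcal/mol.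

One check remains: does the order of the two barriers stand with the method used for the geometries? The barrier in electronic energy above the separated molecules at B3LYP-D3(BJ)/def2-SVP in the gas phase for the ethyl member, -7.2 kcal/mol, is lower than that for the hydrogen member, -3.0 kcal/mol.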